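`O=[S:1]1(=O)[CH2:8][CH:6]=[CH:2][C@H:5]1Cl>>O=[S:1]=O.Cl/[CH:5]=[CH:2]\[CH:6]=[CH2:8]`

`O=[S:1]1(=O)[CH2:8][CH:6]=[CH:2][C@H:5]1F>>O=[S:1]=O.F/[CH:5]=[CH:2]\[CH:6]=[CH2:8]`

Each of the two reactions drawn here, read from left to right, is a cheletropic loss of sulfur dioxide from a 3-sulfolene to a diene.

The single change between the two structures is one halogen atom: chlorine in the chloro member, fluorine in the fluoro member. Each reactant is a five-membered ring of one sulfur and four carbon atoms. In that ring S1 carries two oxygen atoms and is bonded to C5 and C8, while C2 and C6 share the ring's double bond. In both members C8-S1 breaks and C5-S1 breaks, and the drawing marks no bond as forming between atoms that were apart. C6-C2 drops to a single bond, C8-C6 rises to a double bond, and C2-C5 rises to a double bond. The halogen sits on C5, an atom that loses a bond to S1. The products are sulfur dioxide, made up of S1 and its two oxygen atoms, and an open diene whose carbon chain runs C8, C6, C2, C5, with the halogen on its C5 end.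

The kind of energy and the level stay the same throughout: electronic energy, at B3LYP-D3(BJ)/def2-SVP; both members' barriers are counted from the reactant at its lowest located minimum; no structure is optimised anew in the solvent model: the geometries are the gas-phase ones; which barrier is the lower is said only for gaps over 1.0 kcal/mol. In the gas phase the barrier is 20.1 kcal/mol for the chloro member and 17.5 kcal/mol for the fluoro member: the fluoro member has the lower one, by 2.6 kcal/mol. The chloro member comes to a barrier of 22.1 kcal/mol in a conductor-like polarizable continuum model of acetonitrile, the fluoro member to one of 19.3 kcal/mol; the gap is 2.8 kcal/mol, and the lower barrier is the fluoro member's. The barriers move by +2.0 kcal/mol for the chloro member and by +1.8 kcal/mol for the fluoro member between the gas phase and the conductor-like model of acetonitrile; the fluoro member's barrier less the chloro member's makes a gap of -2.6 kcal/mol before the change and of -2.8 kcal/mol after, a move of 0.2 kcal/mol. With 397 pairs of 293 reactions of this class counted, the median size of a barrier's move is 0.9 kcal/mol, that of a gap's move 0.7 kcal/mol; 1.5 kcal/mol or less holds for eight of ten gaps; counted over the 225 pairs whose gap is called in the gas phase: the same order in the conductor-like model of acetonitrile in 173, the other order in 1, too close to call in 51; this pair is among those counted. If a further pair of this class is in question, the estimate of the gap in the conductor-like model of acetonitrile is the gap in the gas phase, to within 1.5 kcal/mol in eight cases of ten; a single barrier moves further, though by less than twice as much: 0.9 kcal/mol in the median against 0.7 kcal/mol; how true the continuum model is lies outside these numbers. With 0.2 kcal/mol, the move of this pair's gap lies within the 1.5 kcal/mol that eight of ten keep; the fluoro member has the lower barrier in the gas phase and in the conductor-like model of acetonitrile alike: the order holds.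

How often such an estimate holds was counted on some computed cases of the class; for further cases it may hold less often.

Outside that comparison, on the same geometries, the more reliable ωB97M-V/def2-TZVP gives gas-phase barriers of 35.0 kcal/mol for the chloro member and 31.9 kcal/mol for the fluoro member.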